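Notes to self on one step, starting at the reactant end of the path, with every bond as drawn: `O=C(C[N+:7]([B-:3](F)(F)[CH2:8][CH:4]=[CH2:2])=[CH2:5])C(F)(F)F>>O=C(C[N:7]([B:3](F)F)[CH2:5][CH2:2][CH:4]=[CH2:8])C(F)(F)F`. The step drawn here, read from left to right, is a transfer of the allyl group from boron to the imine carbon within the adduct of an allylborane with an imine, over a ring of six, giving an aminoborane.

Left side, atom by atom. N7 carries the formal plus and is double-bonded to the methylene carbon C5. B3 carries the formal minus, is bonded to N7, holds two fluorines and holds the allyl chain through C8. In that chain C8 is bonded to C4, and the double bond lies between C4 and C2, with C2 as the terminal methylene. The third group on N7 is a methylene arm ending in a ketone with a trifluoromethyl group, and that arm is drawn alike on both sides.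

Right side. C2-C5 forms and C8-B3 breaks. C2-C4 drops to a single bond, C4-C8 rises to a double bond and N7-C5 drops to a single bond. C2 is the chain end away from boron, so the allyl group arrives on C5 through its other terminus and C8 is left as the new terminal methylene. N7 and B3 are neutral as drawn on this side, and B3 holds its two fluorines and N7. The atoms B3, N7, C5, C2, C4 and C8 make up the ring of six, a chair at the transition state.

For the numbers, here the level is B3LYP-D3(BJ)/def2-SVP in the gas phase, energies are told in electronic energy and a barrier is measured from the minimum at the reactant end of the path, save where something else is named. For the bonds, the bond orders are of Wiberg's kind, in the IAO basis.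

Atoms to watch on the path: C2 and C5, then C8 and B3. In the calculation, the point at 26% of the stretch of the path in which the bonds change has an electronic energy at B3LYP-D3(BJ)/def2-SVP in the gas phase of 3.0 kcal/mol above the minimum at the reactant end of the path, with 2.29 Å for C2-C5 (bond order 0.27), 1.73 Å for C8-B3 (0.70).

Where does the transition state lie? The transition state lies at 36% of the stretch of the path in which the bonds change.

How high is the barrier? The calculation gives a barrier of 3.5 kcal/mol above the minimum at the reactant end of the path, in electronic energy at B3LYP-D3(BJ)/def2-SVP in the gas phase. Beside it stands a barrier of 6.1 kcal/mol above the minimum at the reactant end of the path, in electronic energy at ωB97M-V/def2-TZVP//B3LYP-D3(BJ)/def2-SVP in the gas phase.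

Is the transition state early or late? Early or late is judged here by the bond orders: on average the two forming and breaking bonds have come 31% of their way at the transition state (early under 40%, late over 60%), which makes it early; the place on the way, in per cent of the stretch, is a second measure. The path runs in one stage.

Back to C2-C5 and C8-B3: the point at 99% of the stretch of the path in which the bonds change has an electronic energy at B3LYP-D3(BJ)/def2-SVP in the gas phase of 21.6 kcal/mol below the minimum at the reactant end of the path, with 1.56 Å for C2-C5 (bond order 0.96), 2.55 Å for C8-B3 (0.07). The path goes on beyond the point at 99% of that stretch: the energy there is still 5.4 kcal/mol above the minimum at the product end of the path. The step as a whole comes out with a reaction energy of -27.0 kcal/mol between the minima at the two ends of the path, in electronic energy at B3LYP-D3(BJ)/def2-SVP in the gas phase.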